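I start with the drawing: `n1c(snc1SC[C:3]#[CH:8])NC(=S)Nc1cc(c(cc1)Cl)C(F)(F)F.c1cc([N:4]=[N+:1]=[N-:5])ccc1OC>>FC(F)(c1cc(NC(Nc2nc(ns2)SC[c:3]2[n:4](-c3ccc(OC)cc3)[n:1][n:5][cH:8]2)=S)ccc1Cl)F`. C8 carries one hydrogen and is triply bonded to C3. C3 carries a methylene group, and that methylene is tied to a sulfur. That sulfur stands on a five-membered ring, and the rest of the substrate lies beyond it. In the anisyl azide, N4 carries the aryl ring, with a methoxy group para to N4. N1 is the middle nitrogen and bears the formal plus charge. N5 is the terminal nitrogen, bears the formal minus charge and has no substituent.

The drawing shows a cycloaddition of an azide to a terminal alkyne that gives the 1,5-triazole.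

Now I pair the atoms by reading the product. C8-N5 forms. C3-N4 forms. So N4, N1, N5, C8 and C3 close into one ring, with the aryl group on N4, the methylene on C3 and the hydrogen on C8. C8-C3 and N1-N5 are bonds of the reactants, and both stand in that ring.

I write down what is open. With a methylene group on C3 and a hydrogen on C8, is one new bond shorter than the other at the saddle point? How much bonding do the two new contacts show there? What has become of the two multiple bonds? OrbMol v2 (a neural network potential) gave both geometries and energies. The potential was trained to match ωB97M-V/def2-TZVPD. Geometries and energies both include a correction from a small network trained on like steps at the potential's target DFT level.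

I take the lengths now. C8-N5 in the transition state, 2.10 Å, is shorter than C3-N4, 2.15 Å. For comparison I take C8-N5 measuring 1.36 Å at the path's product end and C3-N4 measuring 1.36 Å in the path's last minimum.

Next I turn from distance to bonding. Wiberg bond orders and charges come from GFN2-xTB. The saddle point shows C8-N5 with a bond order of 0.29 at the saddle and C3-N4 with a bond order of 0.23.

Now the multiple bonds. C8-C3 is triple as drawn in the substrate, and N1-N5 is double as drawn in the anisyl azide. The same picture holds C8-C3 with a bond order of 2.56 and N1-N5 with a bond order of 2.06.

I am done with the geometry. Energy comes next.

Barriers are counted from the two partners' complex, in gas-phase electronic energy.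

How high is the saddle point? The computation gives a barrier that comes to 25.9 kcal/mol. And where does the product lie? For the whole step I get a -65.7 kcal/mol reaction energy from one end of the path to the other. One conformer and arrangement of the partners was followed, and a lower one is not ruled out.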